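`N#C[c:8]1[cH:4][cH:2]o[cH:3]1.O=C(C(F)(F)F)[CH:5]=[CH2:9]`

How close can someone come to this step's barrier and transition state from the structures alone?

On seeing the structures, the forecaster thought that the trifluoromethyl ketone would polarize the alkene and that C9 would be the electrophilic end. The step drawn here, read from left to right, is a Diels-Alder reaction. To name the players, partner A is `N#C[c:8]1[cH:4][cH:2]o[cH:3]1`, which bears C2, C3, C4 and C8, and partner B is `[CH2:9]=[CH:5]C(=O)C(F)(F)F`, which bears C5 and C9. Read off the drawing, C2 and C3 are the two ring carbons joined to the ring oxygen, and the cyano group stands on C8. C9 is the methylene end of the alkene, and C5 carries the trifluoromethyl ketone. Two bonds must form, C2-C5 and C3-C9, and a six-membered carbon ring closes with the oxygen as its bridge.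

Now follow the forecast a little further. The forecaster expected C3-C9 to be the shorter forming bond at the transition state, and C2-C5 should stay clearly longer at the carbon bearing the acyl group. The forecaster reasoned that the cyano group would make partner A a poorer reaction partner and raise the barrier. It reasoned that partner A would have to give up its aromatic stabilization, and that the two molecules would lose translational and rotational freedom. Both costs should land in the free-energy barrier counted from the separated molecules. The forecaster expected a modest driving force, and it concluded that the transition state should sit in the middle of the path.

Now we can open the calculation, and we take it one question at a time. Start with the two forming bonds at the saddle point. The optimised structure has a C3-C9 distance of 1.87 Å at the transition state. The forecast of 2.15 Å for C3-C9 came out 0.28 Å too long. At the other forming bond the same structure has a C2-C5 distance of 2.67 Å. The forecast of 2.50 Å for C2-C5 came out 0.17 Å too short. Set beside these stand a C3-C9 distance of 1.56 Å at the product end of the path and a C2-C5 distance of 1.60 Å.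

Bond orders come next, and the charges are IAO charges and the bond orders are of Wiberg's kind, in the IAO basis, at B3LYP-D3(BJ)/def2-SVP. The saddle point shows C3-C9 with a bond order of 0.58 at the transition state and C2-C5 with a bond order of 0.17. How far have the two bonds come? C3-C9 has covered 60% of the way to its product bond order, and C2-C5 has covered 18% of the way to its product bond order. The two forming bonds have made 39% of their change in bond order on average. On the look of the transition state, the blind forecast that the transition state would be central does not hold: this is an early transition state. The path has a single stage, with a synchronicity of 0.47 at the transition state.

Now look at the remaining bonds of the reacting ring. Within partner A the saddle point has C4-C8 with a bond order of 1.41 at the transition state, C2-C4 with a bond order of 1.41 and C8-C3 with a bond order of 1.18. In partner B the alkene bond shows C5-C9 with a bond order of 1.34. Where does the charge go? Partner A has given up 0.20 e of charge at the transition state, and partner B has taken up 0.20 e of charge at the transition state.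

That leaves the energies, and the level is ωB97M-V/def2-TZVP//B3LYP-D3(BJ)/def2-SVP in the gas phase and the energies are given in free energy (low modes after Grimme, 1 M), unless something else is named; a barrier is counted from the separated molecules. Begin with what the shapes cost: the electronic distortion energy of partner A at B3LYP-D3(BJ)/def2-SVP in the gas phase, 16.1 kcal/mol, is larger than that of partner B, 13.1 kcal/mol. The contact at the saddle point brings an electronic interaction energy of -20.9 kcal/mol between the two distorted partners at the transition state at B3LYP-D3(BJ)/def2-SVP in the gas phase. Across the whole step the calculation has a reaction energy of 2.4 kcal/mol in free energy (low modes after Grimme, 1 M) between the separate, relaxed molecules of the two sides at ωB97M-V/def2-TZVP//B3LYP-D3(BJ)/def2-SVP in the gas phase. For the height of the saddle point itself, the computed result is an 8.4 kcal/mol barrier in electronic energy above the separated molecules at B3LYP-D3(BJ)/def2-SVP in the gas phase. On the geometries optimised at B3LYP-D3(BJ)/def2-SVP, the saddle point's and those of the minima on both sides, the barrier in free energy (low modes after Grimme, 1 M) above the separated molecules in the gas phase comes to 22.0 kcal/mol at B3LYP-D3(BJ)/def2-SVP, 25.9 kcal/mol at M06-2X/6-311+G(d,p), 19.4 kcal/mol at PBE0-D3(BJ)/def2-SVP, 22.5 kcal/mol at PBE0-D3(BJ)/def2-TZVP and 28.7 kcal/mol at ωB97M-V/def2-TZVP. The blind forecast of 27.0 kcal/mol for the barrier in free energy (low modes after Grimme, 1 M) above the separated molecules at ωB97M-V/def2-TZVP//B3LYP-D3(BJ)/def2-SVP in the gas phase came out 1.7 kcal/mol too low, which counts as a hit.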